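The forecaster thought first of the ring of atoms that this drawing should pass through. The drawing runs `C[C:9]([O:5][C@H:1](c1ccc([N+](=O)[O-])cc1)[CH:2]=[CH2:6])=[CH2:7]>>C[C:9](=[O:5])[CH2:7][CH2:6]/[CH:2]=[CH:1]\c1ccc([N+](=O)[O-])cc1`. The step drawn here, read from left to right, is a Claisen-type [3,3]-sigmatropic rearrangement of an allyl vinyl or allyl aryl ether, sulfide or amine.

On the left, O5 joins C9 to C1. C9 carries a methyl group and a double bond to C7. C1 carries a para-nitrophenyl ring and C2, and C2 has a double bond to C6. Reading across to the right, C7-C6 forms and O5-C1 breaks. C9-O5 rises to a double bond and C7-C9 drops to a single bond. C1-C2 rises to a double bond and C2-C6 drops to a single bond. The reacting atoms C7, C9, O5, C1, C2 and C6 form a ring of six atoms, and at the saddle point this ring has the boat shape of cyclohexane, not the chair.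

The forecaster reasoned that O5-C1 would break as C7-C6 formed, in a single move across that ring. It reasoned that a boat would lose some orbital overlap compared with a chair. It expected the boat to cost extra energy for that reason. The forecaster thought the methyl group on C9 would help the oxygen leave and would lower the barrier a little. The forecaster expected the para-nitrophenyl group on C1 to loosen the breaking bond. It judged that the nitro group would damp this help slightly. The forecaster pictured O5-C1 as considerably stretched at the saddle point. It pictured C7-C6 as still long there. The forecaster weighed the cost of the boat against those two aids to reach a figure for the barrier. It concluded that the transition state would be roughly balanced and central.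

Now the energy. Here the level is PBE0-D3(BJ)/def2-TZVP//B3LYP-D3(BJ)/def2-SVP in the gas phase, energies are told in electronic energy and a barrier is measured from the reactant at its lowest located minimum, save where something else is named. The climb to the saddle point comes out as a barrier of 30.4 kcal/mol at PBE0-D3(BJ)/def2-TZVP//B3LYP-D3(BJ)/def2-SVP in the gas phase, in electronic energy, above the reactant at its lowest located minimum. The blind forecast of 30.0 kcal/mol for the barrier in electronic energy above the reactant at its lowest located minimum at PBE0-D3(BJ)/def2-TZVP//B3LYP-D3(BJ)/def2-SVP in the gas phase came out 0.4 kcal/mol too low, which counts as a hit. Across the whole step the calculation has a -23.3 kcal/mol reaction energy at PBE0-D3(BJ)/def2-TZVP//B3LYP-D3(BJ)/def2-SVP in the gas phase, in electronic energy, between the reactant and the product, each at its lowest located minimum.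

The forming bond comes next. The path ends with a C7-C6 distance of 1.54 Å at the product end of the path, and the optimised saddle point has a C7-C6 distance of 2.48 Å at the transition state. The forecast of 2.30 Å for C7-C6 came out 0.18 Å too short.

Then the bond that breaks. The path starts from an O5-C1 distance of 1.43 Å at the reactant end of the path, and the saddle point has an O5-C1 distance of 1.97 Å at the transition state. The forecast of 2.05 Å for O5-C1 came out 0.08 Å too long, which counts as a hit.

That leaves the look of the saddle point. Bond orders are Wiberg bond orders in the IAO basis and charges are IAO charges, at B3LYP-D3(BJ)/def2-SVP. The two bonds drawn as forming and breaking carry a bond order of 0.26 for C7-C6 at the transition state and a bond order of 0.40 for O5-C1. Around the ring, the oxygen side has a bond order of 1.35 for C9-O5 and a bond order of 1.51 for C7-C9. The side with the aryl ring has a bond order of 1.33 for C1-C2 and a bond order of 1.59 for C2-C6. C7-C6 stands at 26% of its change in bond order, and O5-C1 stands at 57% of its change in bond order. At the transition state, O5-C1 is further along than C7-C6. On average the two forming and breaking bonds stand at 42% of their change in bond order at the transition state. The blind forecast that the transition state would be central holds: the saddle point is central.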